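What is actually drawn? The step reads `c1coc([CH2:3][C:6][Cl:4])c1>>c1coc(/[CH:3]=[CH:6]\[Cl:4])c1`. On the left, C3 carries the furan ring and two hydrogens, one of them H3. Its neighbour C6 has two bonds as drawn, one to C3 and one to Cl4. On the right, C3 keeps the ring and one hydrogen, while C6 keeps Cl4 and has gained H3. Comparing the two sides, H3-C6 forms, H3-C3 breaks, and C3-C6 rises to a double bond. The step drawn here, read from left to right, is a 1,2-shift of hydrogen in a singlet carbene.

How high is the barrier to this? A sceptic first asks what such a number would be a number of: which energy, counted from where, and on whose method? What follows is electronic energy at ωB97M-V/def2-TZVP on geometries from B3LYP-D3(BJ)/def2-SVP in the gas phase wherever nothing else is named, with each barrier counted from the reactant at its lowest located minimum. On those terms, the saddle point of the hydrogen shift presents an 8.0 kcal/mol barrier in electronic energy above the reactant at its lowest located minimum at ωB97M-V/def2-TZVP//B3LYP-D3(BJ)/def2-SVP in the gas phase.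

Does that figure survive a change in the kind of energy? Zero-point energy is the vibrational energy that a molecule retains even at absolute zero. With that term included, the calculation arrives at a 6.4 kcal/mol barrier in electronic energy with zero-point energy above the reactant at its lowest located minimum at ωB97M-V/def2-TZVP//B3LYP-D3(BJ)/def2-SVP in the gas phase. What about enthalpy? The same saddle point then presents a 6.1 kcal/mol barrier in enthalpy above the reactant at its lowest located minimum at ωB97M-V/def2-TZVP//B3LYP-D3(BJ)/def2-SVP in the gas phase. And free energy? Here the harmonic treatment brings a 7.3 kcal/mol barrier in free energy (harmonic, 1 atm) above the reactant at its lowest located minimum at ωB97M-V/def2-TZVP//B3LYP-D3(BJ)/def2-SVP in the gas phase. Does the handling of the low modes matter? The computed answer is a 6.9 kcal/mol barrier in free energy (low modes after Grimme, 1 atm) above the reactant at its lowest located minimum at ωB97M-V/def2-TZVP//B3LYP-D3(BJ)/def2-SVP in the gas phase. The standard state remains to be tested. For the harmonic treatment, the calculation has a 7.3 kcal/mol barrier in free energy (harmonic, 1 M) above the reactant at its lowest located minimum at ωB97M-V/def2-TZVP//B3LYP-D3(BJ)/def2-SVP in the gas phase. With the low modes handled as before, the figure is a 6.9 kcal/mol barrier in free energy (low modes after Grimme, 1 M) above the reactant at its lowest located minimum at ωB97M-V/def2-TZVP//B3LYP-D3(BJ)/def2-SVP in the gas phase.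

One doubt remains: what if the method changes while the structures stay put? The barrier in electronic energy above the reactant at its lowest located minimum in the gas phase, always with the saddle point and the minima on both sides as optimised at B3LYP-D3(BJ)/def2-SVP, comes to 6.4 kcal/mol at B3LYP-D3(BJ)/def2-SVP, 7.1 kcal/mol at M06-2X/6-31G(d), 6.7 kcal/mol at M06-2X/def2-TZVP, 5.9 kcal/mol at PBE0-D3(BJ)/def2-TZVP and 8.0 kcal/mol at ωB97M-V/def2-TZVP. How far does each one stray from the method that produced the geometries? Set against B3LYP-D3(BJ)/def2-SVP, M06-2X/6-31G(d)//B3LYP-D3(BJ)/def2-SVP moves the barrier, counted from the reactant at its lowest located minimum, by 0.7 kcal/mol, which counts as about the same, both in electronic energy in the gas phase. Next, set against B3LYP-D3(BJ)/def2-SVP, M06-2X/def2-TZVP//B3LYP-D3(BJ)/def2-SVP moves the barrier, counted from the reactant at its lowest located minimum, by 0.3 kcal/mol, which counts as about the same, both in electronic energy in the gas phase. Finally, set against B3LYP-D3(BJ)/def2-SVP, PBE0-D3(BJ)/def2-TZVP//B3LYP-D3(BJ)/def2-SVP moves the barrier, counted from the reactant at its lowest located minimum, by 0.5 kcal/mol, which counts as about the same, both in electronic energy in the gas phase.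

Where does the step lead once the hydrogen has crossed? The path shows a reaction energy in electronic energy between the minima at the two ends of the path at B3LYP-D3(BJ)/def2-SVP in the gas phase that comes to -67.3 kcal/mol. The calculation also finds a reaction energy in electronic energy between the minima at the two ends of the path at ωB97M-V/def2-TZVP//B3LYP-D3(BJ)/def2-SVP in the gas phase that comes to -61.6 kcal/mol.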